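`C[N:8]=[C:3]=O.C#[C:5][C:2](C)=O`

Start with what hangs on the reacting atoms. On the isocyanate, N8 carries a methyl group and C3 carries a doubly bonded oxygen, so as drawn C3 has just two neighbours, N8 and that oxygen. On the ketone, C2 carries a methyl group and a doubly bonded oxygen, and its third neighbour is C5, the inner carbon of a terminal alkyne. The reaction as drawn is `C[N:8]=[C:3]=O.C#[C:5][C:2](C)=O>>C#[C:5][C:3](=O)[N:8](C)[C:2](C)=O`.

Reading across the arrow, C5 has moved from C2 onto C3, and N8 has taken the free place on C2. Two bonds form, C3-C5 and N8-C2, and one breaks, C2-C5. N8-C3 drops to a single bond. In the product, N8 therefore holds three carbons: its methyl group, C2 and C3. The terminal hydrogen of the alkyne and both methyl groups appear unchanged on the right of the arrow. Nothing is lost, since every atom of the two starting molecules ends up in the one product. At the transition state the reacting atoms form a ring of four atoms.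

The forecaster reasoned that the isocyanate nitrogen would be only a weak nucleophile. The forecaster argued that the attack of N8 on C2 would have to come first and would cost dearly. Only with C2 roughly tetrahedral would the alkynyl group be able to swing across to C3. That shift should be the slowest and most product-like event. The forecaster concluded that the transition state would sit late along the path. Within the shift, the new C3-C5 bond should start to form while the old C2-C5 bond would still be largely intact. The forecaster pictured a path in two stages, with nitrogen addition and then the alkynyl shift. It expected the barrier to carry the cost of the four-membered ring with no polar medium to help.

Now for the path itself, walked from the reactant end toward the product end. Unless something else is named, an energy here is an electronic energy at B3LYP-D3(BJ)/def2-SVP in the gas phase, and a barrier is counted from the complex of the two partners. By bond order is meant the Wiberg bond order in the IAO basis, by charge the IAO charge.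

The first thing to locate is the top of the climb. Where on the path does it stand? The transition state lies at 25% of the stretch of the path in which the bonds change. For its position, the blind forecast that the transition state would be late does not hold: judged by how far the bond changes have come, the transition state is early. The forecast that the path would run in two stages does not hold: the path runs in one stage.

Next comes the height of that top. The climb comes out as a barrier of 50.5 kcal/mol in electronic energy above the complex of the two partners at B3LYP-D3(BJ)/def2-SVP in the gas phase. Beside it stands a barrier of 53.0 kcal/mol in electronic energy above the complex of the two partners at ωB97M-V/def2-TZVP//B3LYP-D3(BJ)/def2-SVP in the gas phase. The blind forecast of 46.0 kcal/mol for the barrier in electronic energy above the complex of the two partners at B3LYP-D3(BJ)/def2-SVP in the gas phase lies 4.5 kcal/mol under the calculated value.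

Now the two bonds at C5, one being made to C3 and one being lost to C2. Does either of them move sooner than the other? C3-C5 is half changed at 31% of the stretch of the path in which the bonds change, and C2-C5 is half changed at 32% of that stretch. C2-C5 and C3-C5 are about equally far along at the transition state. On the sequence at C5, the blind forecast that C3-C5 would change before C2-C5 along the path does not hold: along the path C3-C5 and C2-C5 change together. And the other new bond, N8-C2? N8-C2 is half changed at 25% of the stretch of the path in which the bonds change.

Past the top, the thing to watch is C5 and its two neighbours, C2 and C3, along with the contact between N8 and C2. 50% into the stretch of the path in which the bonds change, the electronic energy at B3LYP-D3(BJ)/def2-SVP in the gas phase stands at 9.2 kcal/mol above the complex of the two partners; C3-C5 is 1.50 Å long (bond order 0.95), N8-C2 is 1.50 Å long (0.87), C2-C5 is 2.19 Å long (0.09). Further along, the same three contacts are worth reading again, together with the energy. 99% into that stretch the energy stands at -8.7 kcal/mol; C3-C5 is 1.46 Å long (bond order 1.01), N8-C2 is 1.45 Å long (0.94), C2-C5 is 2.75 Å long (0.01). The point at 99% of that stretch is not the path's end: its energy stands 6.1 kcal/mol above the minimum at the product end of the path. The calculation gives a reaction energy in electronic energy between the minima at the two ends of the path at B3LYP-D3(BJ)/def2-SVP in the gas phase that comes to -14.8 kcal/mol.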